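Here is the step on the board: `CCC/[C:5](C)=[S+:9]/[O-:6].FC(F)[C:1]#[CH:3]>>CCC[C@:5]1(C)[S:9][O:6][CH:3]=[C:1]1C(F)F`. Two bonds have to be made, C5-C1 and O6-C3. Nothing is drawn as breaking outright, yet C5-S9 drops to a single bond, and C1-C3 is drawn triple on the left and double on the right.

Let us take this slowly and walk round the atoms. We start at C5, step to S9, on to O6, across to C3, over to C1 and back to C5: the reacting atoms form a ring of five atoms, and the product carries that same ring. The molecule `CCC/[C:5](C)=[S+:9]/[O-:6]` brings C5, S9 and O6 in a row, with a formal plus on S9 and a formal minus on O6. Both formal charges are gone in the product. C5 keeps its methyl and propyl groups, O6 stays on S9, and S9 stays on C5. The alkyne brings C1 and C3. The direction is fixed by the drawing: O6 goes to the terminal carbon C3, and C5 goes to C1.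

All of that is common to the four members. What differs is one group, the one on C1, while C3 keeps its hydrogen in every case. Our four alkynes are `[CH:3]#[C:1]C(F)F` for difluoromethyl, `[CH:3]#[C:1]CC#N` for cyanomethyl, `[CH:3]#[C:1]C` for methyl and `[CH:3]#[C:1]C(F)(F)F` for trifluoromethyl. The varied group therefore sits directly on a reacting atom, the carbon that takes up the new bond to C5. In every member the atom joined to C1 is a saturated carbon, and we can sort the members by what that carbon bears. In difluoromethyl it bears two fluorines and a hydrogen, and in trifluoromethyl three fluorines. In cyanomethyl it bears a cyano group and two hydrogens, and in methyl three hydrogens. Ring size sorts nothing here, and neither does the atom that takes up a bond: all four close the same ring through C1 and C3.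

We have three questions for the board. How high is the climb to the saddle point in each member? Which quantities change from member to member along with that climb? And where on the path does the saddle point stand?

Before we write down an energy, a word on convention: the setting, unless another is named: electronic energy, ωB97M-V/def2-TZVP//B3LYP-D3(BJ)/def2-SVP, the gas phase, with a barrier measured from the separated molecules. The calculation lines up the four climbs, in rising order of the barrier in electronic energy above the separated molecules at ωB97M-V/def2-TZVP//B3LYP-D3(BJ)/def2-SVP in the gas phase: the trifluoromethyl member, 19.5 kcal/mol; the difluoromethyl member, 21.5 kcal/mol; the cyanomethyl member, 24.5 kcal/mol; the methyl member, 27.8 kcal/mol. Together the four members span a range of 8.3 kcal/mol between the lowest and the highest value of the barrier in electronic energy above the separated molecules at ωB97M-V/def2-TZVP//B3LYP-D3(BJ)/def2-SVP in the gas phase in the series.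

Now the reaction energies. In rising order of the reaction energy in electronic energy between the separate, relaxed molecules of the two sides at ωB97M-V/def2-TZVP//B3LYP-D3(BJ)/def2-SVP in the gas phase: the trifluoromethyl member, -56.1 kcal/mol; the difluoromethyl member, -53.3 kcal/mol; the cyanomethyl member, -49.8 kcal/mol; the methyl member, -45.9 kcal/mol. Does the reaction energy go along with the barrier here?

Among the four members, the reaction energy between the separate, relaxed molecules of the two sides rises with the barrier in electronic energy above the separated molecules at ωB97M-V/def2-TZVP//B3LYP-D3(BJ)/def2-SVP in the gas phase.

We turn to the saddle point itself. A note for what comes next: charges are IAO charges and bond orders are Wiberg bond orders in the IAO basis, at B3LYP-D3(BJ)/def2-SVP. Where on the path does it stand? The transition state is early in all four members.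

Which distance do we look at next? Take the new bond at C1. In rising order of the length of C5-C1 at the transition state: the methyl member, 2.30 Å; the cyanomethyl member, 2.34 Å; the difluoromethyl member, 2.40 Å, and the trifluoromethyl member, 2.40 Å, about the same. At the other side of the forming ring, the optimised structures have O6-C3 measuring 1.98 Å at the transition state of the difluoromethyl member and O6-C3 measuring 2.03 Å at the transition state of the cyanomethyl member. Next to these stand O6-C3 measuring 2.06 Å at the transition state of the methyl member and O6-C3 measuring 1.98 Å at the transition state of the trifluoromethyl member.

How do the two new bonds compare in their progress? C5-C1 and O6-C3 are about equally far along at the transition state of the methyl member, and O6-C3 and C5-C1 are about equally far along at the transition state of the cyanomethyl member.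

Now we read the charges on the two alkyne carbons, beginning at the terminal one. In rising order of the charge on C3 at the transition state: the methyl member, -0.13 e; the cyanomethyl member, -0.10 e; the difluoromethyl member, -0.07 e, and the trifluoromethyl member, -0.06 e, about the same. Does the charge on C3 go along with the barrier?

Among the four members, in every pair that differs in both, the lower barrier in electronic energy above the separated molecules at ωB97M-V/def2-TZVP//B3LYP-D3(BJ)/def2-SVP in the gas phase goes with the less negative charge on C3 at the transition state; in one further pair the barrier differs though that charge does not.

We move across to C1, the carbon that carries the varied group. Here the structures have a charge of -0.17 e on C1 at the transition state of the difluoromethyl member and a charge of -0.12 e on C1 at the transition state of the cyanomethyl member. Beside them stand a charge of -0.08 e on C1 at the transition state of the methyl member and a charge of -0.19 e on C1 at the transition state of the trifluoromethyl member. And the charge on C1, does it go along with the barrier?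

Among the four members, in every pair that differs in both, the lower barrier in electronic energy above the separated molecules at ωB97M-V/def2-TZVP//B3LYP-D3(BJ)/def2-SVP in the gas phase goes with the more negative charge on C1 at the transition state; in one further pair the barrier differs though that charge does not.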